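The one bond to be broken in `OC[C@@H:5]1[CH:1]=[CH:3][CH2:8]1>>OC/[CH:5]=[CH:1]/[CH:3]=[CH2:8]` is C5-C8. As drawn, from left to right, this step is an electrocyclic ring opening of a cyclobutene. The reactant is a neutral four-membered carbocycle with a hydroxymethyl substituent. Going round the ring, C5 is joined to C1, C1 to C3 by the one double bond of the ring, C3 to C8, and C8 back to C5. C1 and C3 are the two alkene carbons, and each bears one hydrogen. C8 is a ring methylene with two hydrogens and no substituent. C5 is a saturated carbon that bears one hydrogen and the hydroxymethyl group, and it is the one stereocentre of the molecule, drawn with a defined configuration. The hydroxyl oxygen is bonded to the exocyclic carbon of that group, and neither this oxygen nor this carbon is among the atoms whose bonds change. C5-C8 is a single bond between the two saturated ring carbons, and it stands across the ring from C1-C3. C5-C8 breaks, and the ring opens. C5-C1 rises to a double bond, C3-C8 rises to a double bond, and C1-C3 drops to a single bond. No hydrogen changes its carbon. The product is an open-chain conjugated diene that carries a primary alcohol, with C5-C1 and C3-C8 as its new double bonds. C5 now bears one hydrogen and the hydroxymethyl group, and C8 is a terminal methylene. The stereocentre is gone, and the double bond C5-C1 is drawn trans. B3LYP-D3(BJ)/def2-SVP, gas phase, for energies, geometries and harmonic frequencies alike; in this class one molecule passes through the saddle point, and both barriers count from the reactant at its lowest located minimum. Vibrations keep half a quantum each even at absolute zero: the zero-point energy; its change on the way to the saddle point goes into the barrier. In electronic energy 34.4 kcal/mol, with zero-point energy 32.3 kcal/mol: this reaction's correction comes to -2.1 kcal/mol. 208 reactions counted for the class: a median correction of -1.8 kcal/mol, four in five between -2.1 kcal/mol and -1.6 kcal/mol. What to try on a further reaction of the class: take off 1.8 kcal/mol, allow a margin of 0.3 kcal/mol; at least four cases in five stayed inside that. What the median correction gives here, 32.6 kcal/mol, misses the computed 32.3 kcal/mol by 0.3 kcal/mol: inside the margin.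

How often such an estimate holds was counted on some computed cases of the class; for further cases it may hold less often.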